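Question: how high is the barrier when `[CH2-][N+]#Cc1ccc(OC)cc1` adds to `C=CC=O` to give `COc1ccc(C2=NCC[C@@H]2C=O)cc1`, and what does the transition state look like?

The forecaster could see the drawn structures, the list of bonds that change, the method and the medium. It could see no energy, no length and no bond order from the calculation. Read from the drawing, the reaction is `COc1ccc([C:6]#[N+:4][CH2-:2])cc1.O=C[CH:7]=[CH2:1]>>COc1ccc([C:6]2=[N:4][CH2:2][CH2:1][C@@H:7]2C=O)cc1`. C2 is a methylene carbon with a formal negative charge, N4 carries the formal positive charge, and C6 bears the ring with the methoxy group. In the other molecule C1 is the terminal methylene carbon and C7 is the carbon next to the aldehyde group. C2-C1 forms and C6-C7 forms, so a five-membered ring closes in the product. For the names used below, partner A is `[CH2-:2][N+:4]#[C:6]c1ccc(OC)cc1`, which bears C2, N4 and C6, and partner B is `[CH2:1]=[CH:7]C=O`, which bears C1 and C7. The path considered has the aldehyde's carbonyl group s-trans to the reacting C7-C1 double bond.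

The forecaster reasoned that C2 would be the nucleophilic end of a very electron-rich three-atom unit, probably mistakenly, since in such a nitrile ylide that end is usually the aryl-bearing carbon, C6. It thought the methoxy group would enrich that unit further. The forecaster judged the aldehyde group to pull density from C1, so that the dominant contact should be C2 reaching for C1. It argued that C7 would turn nucleophilic only as that contact develops, so its union with C6 was expected to trail. The C2-C1 distance at the saddle point was therefore expected to be fairly short and the C6-C7 distance to be still long. On the energy, the forecaster reasoned that such a pairing should leave a small electronic barrier. It assumed that the free-energy cost would come mainly from bringing two molecules together and freezing their rotations and translations. With both new bonds still stretched, the forecaster pictured a transition state lying early on the path.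

Now the geometry of the optimised saddle point, bond by bond. The carbon next to the aldehyde group meets the aryl-bearing carbon with C6-C7 at 2.60 Å at the transition state. The forecast of 2.85 Å for C6-C7 is 0.25 Å longer than the calculated value. At the other end of the closing ring the structure has C2-C1 at 2.45 Å. For that distance, the forecast of 2.20 Å for C2-C1 is 0.25 Å shorter than the calculated value. Side by side, C2-C1 at the transition state, 2.45 Å, is shorter than C6-C7, 2.60 Å. When the ring is closed, the calculation finds C6-C7 at 1.54 Å at the product end of the path and C2-C1 at 1.55 Å.

The next question is how much bonding these distances carry. As a convention, charges are IAO charges and bond orders are Wiberg bond orders in the IAO basis, at B3LYP-D3(BJ)/def2-SVP. By that measure, the bond order of C2-C1 at the transition state, 0.25, is larger than that of C6-C7, 0.14. Set against the whole change of each bond, C6-C7 stands at 12% of its change in bond order at the transition state, and C2-C1 stands at 21% of its change in bond order. On average the two forming bonds stand at 17% of their change in bond order. Within the two molecules the saddle point shows a C7-C1 bond order of 1.64 and a C2-N4 bond order of 1.43. As to its position on the path, the blind forecast that the transition state would be early holds: this is an early transition state.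

What remains is the energy. Throughout, what follows is free energy (low modes after Grimme, 1 atm) at ωB97M-V/def2-TZVP on geometries from B3LYP-D3(BJ)/def2-SVP in the gas phase wherever nothing else is named, with each barrier counted from the separated molecules. It takes 8.5 kcal/mol of electronic energy to distort partner A into its transition-state shape at B3LYP-D3(BJ)/def2-SVP in the gas phase. The other molecule needs 2.5 kcal/mol of electronic energy to distort partner B into its transition-state shape at B3LYP-D3(BJ)/def2-SVP in the gas phase. Against these stands an electronic interaction energy of -17.9 kcal/mol between the two distorted partners at the transition state at B3LYP-D3(BJ)/def2-SVP in the gas phase. For the ring closure as a whole the computed value is a -55.8 kcal/mol reaction energy in free energy (low modes after Grimme, 1 atm) between the separate, relaxed molecules of the two sides at ωB97M-V/def2-TZVP//B3LYP-D3(BJ)/def2-SVP in the gas phase. The height asked for in the question comes out as a 12.3 kcal/mol barrier in free energy (low modes after Grimme, 1 atm) above the separated molecules at ωB97M-V/def2-TZVP//B3LYP-D3(BJ)/def2-SVP in the gas phase. The blind forecast of 14.0 kcal/mol for the barrier in free energy (low modes after Grimme, 1 atm) above the separated molecules at ωB97M-V/def2-TZVP//B3LYP-D3(BJ)/def2-SVP in the gas phase lies 1.7 kcal/mol over the calculated value and counts as a hit.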